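`c1ccc(C/[N:8]=[CH:2]/[CH:3]=[CH:4]\[O:6][SiH3:5])cc1>>c1ccc(C[N:8]([SiH3:5])/[CH:2]=[CH:3]\[CH:4]=[O:6])cc1`

`C1COC(/[N:8]=[CH:2]/[CH:3]=[CH:4]\[O:6][SiH3:5])O1>>C1COC([N:8]([SiH3:5])/[CH:2]=[CH:3]\[CH:4]=[O:6])O1`

Each of the two reactions drawn here, read from left to right, is a 1,5-shift of a silyl group from oxygen to nitrogen.

The one change from reaction to reaction is the group on N8: the benzyl member has a benzyl group there, the 1,3-dioxolan-2-yl member a 1,3-dioxolan-2-yl group. The benzyl group is a benzene ring joined to N8 through a methylene carbon. The 1,3-dioxolan-2-yl group is a five-membered ring of three carbons and two oxygens. It is joined to N8 through the ring carbon that lies between the two oxygens. The rest of each reactant is the same open chain: the silyl group, with its silicon Si5, stands on O6, O6 stands on C4, C4 is double-bonded to C3, C3 is singly bonded to C2, and C2 is double-bonded to the imine nitrogen N8. In both members N8-Si5 forms and O6-Si5 breaks. Along the chain, N8-C2 drops to a single bond, C2-C3 rises to a double bond, C3-C4 drops to a single bond and C4-O6 rises to a double bond. The changed group thus stands directly on N8, an atom that takes on a new bond. Each product is an aldehyde, with its carbonyl at C4 and with N8 bearing three single bonds: to Si5, to C2 and to the changed group.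

Both media use one set of geometries, optimised in the gas phase; at 1.0 kcal/mol or less a gap counts as too close to call; both members' barriers are counted from the reactant at its lowest located minimum; the kind of energy and the level stay the same throughout: electronic energy, at B3LYP-D3(BJ)/def2-SVP.

In the gas phase, the benzyl member has a barrier of 2.1 kcal/mol and the 1,3-dioxolan-2-yl member one of 18.7 kcal/mol; between the two lies a gap of 16.6 kcal/mol, the benzyl member being the lower.

In a conductor-like polarizable continuum model of toluene the barrier is 1.4 kcal/mol for the benzyl member and 16.9 kcal/mol for the 1,3-dioxolan-2-yl member: the two lie 15.5 kcal/mol apart, and the benzyl member has the lower barrier.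

Between the gas phase and the conductor-like model of toluene the two barriers move by -0.7 kcal/mol (the benzyl member) and -1.8 kcal/mol (the 1,3-dioxolan-2-yl member); the gap between the two, counted as the 1,3-dioxolan-2-yl member's barrier less the benzyl member's, changes from +16.6 kcal/mol to +15.5 kcal/mol, by 1.1 kcal/mol.

Among 64 counted pairs that 57 reactions of the class form, a barrier's move has a median size of 0.6 kcal/mol, a gap's move one of 0.8 kcal/mol, and eight of ten gaps move by no more than 1.3 kcal/mol; where the gap is called in the gas phase, in 38 pairs, the order holds in the conductor-like model of toluene in 32, turns in none and is too close to call in 6; this pair is one of those counted.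

When a further pair of the class is taken up, what the gap is in the gas phase serves as the estimate in the conductor-like model of toluene, and eight of ten stay within 1.3 kcal/mol of that; a barrier's own median move, 0.6 kcal/mol, does not exceed a gap's 0.8 kcal/mol; how true the continuum model is lies outside these numbers.

The gap of this pair moves by 1.1 kcal/mol, which lies within the 1.3 kcal/mol that covers eight cases of ten; the benzyl member has the lower barrier in the gas phase and in the conductor-like model of toluene alike: the order holds.

How often such an estimate holds was counted on some computed cases of the class; for further cases it may hold less often.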